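A forecaster had the two structures, the bonds that change, the level and the medium in front of it, and no computed number was open to it. From these alone it had to estimate three things: the barrier, the lengths of the forming bonds and the place of the transition state along the path. The step joins two molecules: `Br[C:1]([CH:8]=[CH2:7])=[CH2:2].COC(OC)/[CH:6]=[N:9]/C>>COC(OC)[C@@H:6]1[CH2:2][C:1](Br)=[CH:8][CH2:7][N:9]1C`. As drawn, from left to right, this step is a hetero-Diels-Alder reaction of a diene with a heterodienophile. Partner A is `[CH2:7]=[CH:8][C:1](=[CH2:2])Br`, which bears C1, C2, C7 and C8, and partner B is `C/[N:9]=[CH:6]/C(OC)OC`, which bears C6 and N9.

Partner A is a chain of four carbons with two carbon-carbon double bonds, one between C1 and C2 and one between C8 and C7, and with bromine on C1. Partner B has a double bond between C6 and N9; C6 bears the dimethoxymethyl group and N9 bears a methyl group. The chain ends C2 and C7 meet C6 and N9, and the new bonds C2-C6 and C7-N9 form. A six-membered ring closes as drawn, with bromine still on C1. C1-C8 rises to a double bond, while C2-C1, C8-C7 and C6-N9 each drop to a single bond. The path treated here is the exo path, with the dimethoxymethyl group as reference.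

The forecaster judged partner B to be a neutral partner with no strongly withdrawing group. It reasoned that the bromine on partner A should act as a weak substituent. The forecaster reasoned that neither partner would be strongly polarized, and it built its estimate of the barrier on that. The forecaster thought that C6 would carry the larger coefficient in the lowest unoccupied orbital and would be the softer, more electrophilic end of partner B. It reasoned that the lone pair and the methyl group on N9 should make approach at that atom reluctant. The forecaster expected C2-C6 to be the shorter forming bond, and it expected C7-N9 to stay noticeably longer. The forecaster pictured both forming bonds at typical distances, and it judged that the ring would still be open. The forecaster concluded that the transition state should be central.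

What follows is electronic energy at PBE0-D3(BJ)/def2-SVP on geometries from B3LYP-D3(BJ)/def2-SVP in the gas phase, with each barrier counted from the separated molecules, wherever nothing else is named. The calculation locates a saddle point with a single imaginary frequency of 460i cm-1. The path runs in one stage. The frontier orbitals of the separate molecules come next: partner A has the HOMO of partner A at -6.8 eV at B3LYP-D3(BJ)/def2-SVP and the LUMO of partner A at -1.3 eV at B3LYP-D3(BJ)/def2-SVP. Partner B has the HOMO of partner B at -6.8 eV at B3LYP-D3(BJ)/def2-SVP and the LUMO of partner B at -0.3 eV at B3LYP-D3(BJ)/def2-SVP. The gap from the HOMO of partner A to the LUMO of partner B at B3LYP-D3(BJ)/def2-SVP, 6.4 eV, is larger than the gap from the HOMO of partner B to the LUMO of partner A at B3LYP-D3(BJ)/def2-SVP, 5.5 eV. Closing the ring comes with a -46.7 kcal/mol reaction energy at PBE0-D3(BJ)/def2-SVP//B3LYP-D3(BJ)/def2-SVP in the gas phase, in electronic energy, between the separate, relaxed molecules of the two sides. Continuum media enter at one level. At B3LYP-D3(BJ)/def2-SVP, in electronic energy, the SMD (solvation model based on density) continuum model of acetonitrile in place of the gas phase raises the barrier, counted from the separated molecules, by 1.1 kcal/mol. At B3LYP-D3(BJ)/def2-SVP, in electronic energy, the SMD (solvation model based on density) continuum model of toluene in place of the gas phase moves the barrier, counted from the separated molecules, by 0.5 kcal/mol: the two values count as about the same. Keeping the structures of the saddle point and of the minima on both sides as B3LYP-D3(BJ)/def2-SVP gave them, the barrier in electronic energy above the separated molecules in the gas phase is 12.6 kcal/mol at B3LYP-D3(BJ)/def2-SVP, 24.4 kcal/mol at B3LYP/6-31G(d), 20.7 kcal/mol at ωB97M-V/def2-TZVP, 16.3 kcal/mol at ωB97X-D/def2-SVP and 11.0 kcal/mol at PBE0-D3(BJ)/def2-SVP. The blind forecast of 27.0 kcal/mol for the barrier in electronic energy above the separated molecules at PBE0-D3(BJ)/def2-SVP//B3LYP-D3(BJ)/def2-SVP in the gas phase was 16.0 kcal/mol too high.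

The optimised saddle structure has C2-C6 at 2.35 Å at the transition state. The forecast of 2.15 Å for C2-C6 was 0.20 Å too short. The second forming bond stands at C7-N9 at 2.00 Å. The forecast of 2.45 Å for C7-N9 was 0.45 Å too long. The finished ring carries C2-C6 at 1.55 Å at the product end of the path and C7-N9 at 1.46 Å.

For the electronic side of the same structures, charges are IAO charges and bond orders are Wiberg bond orders in the IAO basis, at B3LYP-D3(BJ)/def2-SVP. The saddle point has C2-C6 with a bond order of 0.30 at the transition state and C7-N9 with a bond order of 0.44. Along the carbon chain it has C1-C8 with a bond order of 1.36, C2-C1 with a bond order of 1.53 and C8-C7 with a bond order of 1.42. The bond of partner B stands at C6-N9 with a bond order of 1.56. For C7 the path starts from a charge of -0.26 e on C7 at the reactant end of the path and reaches a charge of -0.17 e on C7 at the transition state. For N9 the corresponding pair is a charge of -0.24 e on N9 at the reactant end of the path and a charge of -0.22 e on N9 at the transition state. C2-C6 makes up 37% of the stretching of the two forming bonds in the imaginary mode, and C7-N9 makes up 63% of the stretching of the two forming bonds in the imaginary mode. C2-C6 has made 31% of its change in bond order at the transition state, and C7-N9 has made 44% of its change in bond order. The two forming bonds have made 37% of their change in bond order on average. The blind forecast that the transition state would be central does not hold: this is an early transition state. On the same geometries the more reliable ωB97M-V/def2-TZVP gives this step a reaction energy of -35.6 kcal/mol.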